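Let us put the starting material on the board, `[H]/N=[CH:7]\[N:5](C)O[C:9](C)=[O:6]`, and next to it the product, `[H]/N=[CH:7]\[O:6][C@@:9]1(C)O[N:5]1C`. We read the reactant from left to right. An imine nitrogen carrying a hydrogen is double-bonded to C7. C7 is single-bonded to N5, and N5 carries a methyl group and an oxygen. That oxygen leads on to C9, which holds a methyl group of its own and the double bond to O6.

Now the product. C7 has left N5 and sits on O6. N5 is joined to C9, and with the oxygen that already linked them a ring of three atoms is drawn: C9, that oxygen and N5. So we can name the changes. N5-C9 forms. C7-O6 forms. N5-C7 breaks. C9-O6 drops to a single bond. Tracing the reacting atoms N5, C9, O6 and C7 around, we get a ring of four atoms at the transition state. In effect the imidoyl carbon walks from nitrogen to oxygen while the nitrogen closes onto C9.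

How high is such a barrier, and what can we say before touching this molecule itself? We look for relatives.

What makes these reactions one class: N5-C9 and C7-O6 form, N5-C7 breaks, and C9-O6 changes its bond order; one reactant molecule; the RGD1 data set, computed anew at B3LYP-D3(BJ)/def2-SVP. Nothing else is shared by rule. The numbers of the class are counted over the 33 reactions of this class from the RGD1 data set that we have computed anew, each with a path of our own that joins its two ends.

Before we quote an energy we fix the convention: energies are given in electronic energy at ωB97M-V/def2-TZVP//B3LYP-D3(BJ)/def2-SVP in the gas phase, unless something else is named, and a barrier is counted from the minimum at the reactant end of the path. How close does such a card come on its own members? The test yields a mean absolute error of 6.2 kcal/mol for the card's own estimate of the barrier in electronic energy (the median of the other members), each member left out in turn. The anchor itself is a median barrier of the class of 67.8 kcal/mol in electronic energy above the minimum at the reactant end of the path.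

What does the card say for our case? Here the class card's estimate of 68.2 kcal/mol for the barrier in electronic energy above the minimum at the reactant end of the path at ωB97M-V/def2-TZVP//B3LYP-D3(BJ)/def2-SVP in the gas phase, made without this reaction, came out 2.9 kcal/mol too high. The saddle point located for this very molecule has a barrier of 65.3 kcal/mol in electronic energy above the minimum at the reactant end of the path at ωB97M-V/def2-TZVP//B3LYP-D3(BJ)/def2-SVP in the gas phase. And where does the path end? We find a reaction energy of 21.1 kcal/mol in electronic energy between the minima at the two ends of the path at ωB97M-V/def2-TZVP//B3LYP-D3(BJ)/def2-SVP in the gas phase.

Now the geometry, and a word on terms beforehand: by bond order is meant the Wiberg bond order in the IAO basis, at B3LYP-D3(BJ)/def2-SVP. Where on the path does the saddle point lie? On that, the transition state is late.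

We take the three bonds in turn, beginning with the ring closure. The spread across the relatives runs from a 10th-percentile N5-C9 length of 1.45 Å at the transition states of the class to a 90th-percentile N5-C9 length of 1.60 Å. For our molecule, the class card's estimate of 1.49 Å for N5-C9 at the transition state, made without this reaction, came out 0.04 Å too long, and the optimised structure has an N5-C9 distance of 1.45 Å at the transition state.

Then the bond to oxygen. The card holds a median C7-O6 length of 1.81 Å at the transition states of the class, with a 10th-percentile C7-O6 length of 1.60 Å. In our case the class card's estimate of 1.81 Å for C7-O6 at the transition state, made without this reaction, came out 0.05 Å too short, the located structure showing a C7-O6 distance of 1.86 Å at the transition state.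

Then the bond that goes. The card holds a median N5-C7 length of 1.72 Å at the transition states of the class. For this bond the class card's estimate of 1.72 Å for N5-C7 at the transition state, made without this reaction, came out 0.11 Å too short, against an N5-C7 distance of 1.83 Å at the transition state.

Which of these changes has come furthest at the saddle point? Among the two new bonds, at the transition state, N5-C9 is further along than C7-O6. Set against the bond that goes, at the transition state, N5-C9 is further along than N5-C7.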